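One group is swapped between the two reactions. In one terminal alkyne, the carbon that carries two methyl groups also bears an acetyl group, `C#CC(C)(C)C(C)=O`; in the other, that carbon bears a 3-chlorophenyl group, `C#CC(C)(C)c1cccc(Cl)c1`. The partner in both reactions is `CSO`. The reaction as drawn for the acetyl member is `CC(=O)C(C)(C)[C:9]#[CH:2].C[S:8][OH:4]>>CC(=O)C(C)(C)[C:9](=[CH2:2])[S@@:8](C)=[O:4]`.

Which atoms react, and where does the change sit? In the drawing, H4 leaves O4 and lands on C2, the terminal carbon, while S8 attaches to C9, the inner alkyne carbon. C2-H4 forms and C9-S8 forms, and O4-H4 breaks in the same step. The swapped group stands on none of these atoms. The carbon that carries it is joined directly to C9, an atom that gains a bond, and the group itself lies beyond that carbon.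

How high is the barrier, and what does the swap do to it? The level is ωB97M-V/def2-TZVP//B3LYP-D3(BJ)/def2-SVP in the gas phase, the energies are given in electronic energy and a barrier is counted from the separated molecules, unless something else is named. In the calculation, going from the 3-chlorophenyl member to the acetyl member raises the barrier in electronic energy above the separated molecules at ωB97M-V/def2-TZVP//B3LYP-D3(BJ)/def2-SVP in the gas phase by 1.9 kcal/mol, from 9.5 kcal/mol to 11.4 kcal/mol.

What does each transition state look like? The group is joined through one carbon to C9. The bond to ask about next is C9-S8, and then the two bonds around H4. The bond orders are of Wiberg's kind, in the IAO basis, at B3LYP-D3(BJ)/def2-SVP. How long is each of the three bonds at the saddle point, and what share of its change in bond order has each made? Setting one member beside the other, the two members are about the same in the C2-H4 distance, the C9-S8 distance, the O4-H4 distance, the share of its change in bond order that C2-H4 has made, the share of its change in bond order that C9-S8 has made and the share of its change in bond order that O4-H4 has made, all at the transition state.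

Inside each member, one comparison remains open. H4 is passing from O4 to C2: which has come further, the bond being lost or the bond being made? At the transition state of the 3-chlorophenyl member, O4-H4 and C2-H4 are about equally far along. Beside that, O4-H4 and C2-H4 are about equally far along at the transition state of the acetyl member.

Where does the step end? The acetyl member arrives at `C=C([S@@](C)=O)C(C)(C)C(C)=O` and the 3-chlorophenyl member at `C=C([S@@](C)=O)C(C)(C)c1cccc(Cl)c1`. As computed, the reaction energy in electronic energy between the separate, relaxed molecules of the two sides at ωB97M-V/def2-TZVP//B3LYP-D3(BJ)/def2-SVP in the gas phase for the 3-chlorophenyl member, -30.9 kcal/mol, and that for the acetyl member, -31.1 kcal/mol, are about the same.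

How far does the effect on the barrier hang on the level? The calculation finds that the barrier in electronic energy above the separated molecules at B3LYP-D3(BJ)/def2-SVP in the gas phase for the acetyl member, 4.8 kcal/mol, is higher than that for the 3-chlorophenyl member, 3.2 kcal/mol.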